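As drawn, `COC(=O)[N:7]=[N+:4]=[N-:9]` carries an ester group on N7, one end of the azide chain N7, N4, N9. Its partner in the methyl member is `[CH2:3]=[CH:6]C`, with a methyl group on C6 and a bare methylene end at C3. The whole step reads `COC(=O)[N:7]=[N+:4]=[N-:9].C[CH:6]=[CH2:3]>>COC(=O)[N:7]1[N:4]=[N:9][C@H:6](C)[CH2:3]1`. N7-C3 forms at the methylene end and N9-C6 forms at the substituted carbon, so a five-membered ring closes. The other member has the partner `[CH2:3]=[CH:6]N(C)C(C)=O`. Its acetyl(methyl)amino group takes the place of the methyl group and stands directly on C6, an atom of the new ring.

The forecaster reasoned that the ester group would make the azide an electron-poor dipole. It reasoned that the barrier would depend mainly on how readily the alkene would give up electron density. The methyl group was thought to donate only weakly. The forecaster expected the lone pair on the nitrogen attached to C6 to push density onto C3, toward N7. The acetyl group was thought to draw off part of that lone pair, but the forecaster judged the alkene still much richer than propene. The forecaster expected a twist of the amide out of conjugation to add to the barrier, and it judged that effect too weak to outweigh the electronic gain. The forecaster concluded that the acetyl(methyl)amino member would have the lower barrier, and it put a definite figure on the gap.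

What follows is electronic energy at ωB97M-V/def2-TZVP on geometries from B3LYP-D3(BJ)/def2-SVP in the gas phase, with each barrier counted from the separated molecules, wherever nothing else is named. On the ordering of the two members, the blind forecast that the acetyl(methyl)amino member would have the lower barrier does not hold: the barrier in electronic energy above the separated molecules at ωB97M-V/def2-TZVP//B3LYP-D3(BJ)/def2-SVP in the gas phase for the methyl member, 21.1 kcal/mol, is lower than that for the acetyl(methyl)amino member, 25.1 kcal/mol. The blind forecast of 3.0 kcal/mol for the gap by which the acetyl(methyl)amino member would lie below the other, both barriers taken in electronic energy above the separated molecules at ωB97M-V/def2-TZVP//B3LYP-D3(BJ)/def2-SVP in the gas phase, came out 7.0 kcal/mol too large. In the calculation, the barrier in electronic energy above the separated molecules at ωB97M-V/def2-TZVP//B3LYP-D3(BJ)/def2-SVP in the gas phase of the acetyl(methyl)amino member lies 4.0 kcal/mol above that of the methyl member.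

What of the two transition states? The charges are IAO charges and the bond orders are of Wiberg's kind, in the IAO basis, at B3LYP-D3(BJ)/def2-SVP. The transition state is early in both members. The group stands on C6. The bond to ask about now is N9-C6, and with it the alkene's other carbon, C3. The two members are about the same in the share of its change in bond order that N9-C6 has made and the charge on C3, all at the transition state. For N7-C3, the other new bond, the share of its change in bond order that N7-C3 has made at the transition state of the methyl member, 32%, is smaller than that at the transition state of the acetyl(methyl)amino member, 38%. At the transition state of the acetyl(methyl)amino member, N7-C3 and N9-C6 are about equally far along.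

The charges come next, beginning on the substituted carbon itself, where the charge on C6 at the transition state of the acetyl(methyl)amino member, -0.06 e, is more positive than that at the transition state of the methyl member, -0.12 e. At N9, the atom that bonds to C6, the charge on N9 at the transition state of the methyl member, -0.13 e, is more positive than that at the transition state of the acetyl(methyl)amino member, -0.16 e. The calculation puts -0.22 e on N7 at the transition state of the methyl member, beside -0.20 e on N7 at the transition state of the acetyl(methyl)amino member.

Where the step ends, the reaction energy in electronic energy between the separate, relaxed molecules of the two sides at ωB97M-V/def2-TZVP//B3LYP-D3(BJ)/def2-SVP in the gas phase for the methyl member, -32.2 kcal/mol, is lower than that for the acetyl(methyl)amino member, -27.3 kcal/mol. Finally, the barrier in electronic energy above the separated molecules at B3LYP-D3(BJ)/def2-SVP in the gas phase for the methyl member, 13.9 kcal/mol, is lower than that for the acetyl(methyl)amino member, 18.0 kcal/mol.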